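In `O=[C:7]=[C:2](Cl)Cl.C[C:3]#[C:4]C(F)(F)F>>C[C:3]1=[C:4](C(F)(F)F)[C:2](Cl)(Cl)[C:7]1=O` two bonds have to be made, C2-C4 and C7-C3. C2-C7 drops to a single bond and C3-C4 drops to a double bond. The step drawn here, read from left to right, is a [2+2] cycloaddition of a ketene with an alkyne to a cyclobutenone. Partner A is `O=[C:7]=[C:2](Cl)Cl`, which bears C2 and C7, and partner B is `C[C:3]#[C:4]C(F)(F)F`, which bears C3 and C4. On partner A, C2 carries two chlorines and C7 carries the oxygen. On partner B, C3 carries a methyl group and C4 a trifluoromethyl group. The product is a four-membered ring holding a carbonyl group, with both chlorines on one ring carbon. Each new bond joins one carbon of partner A to one carbon of partner B. Do the two new bonds grow at one pace, or does one run ahead? Which partner hands electrons to the other? And what does the climb cost?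

Now the saddle point, and a word on terms: by bond order is meant the Wiberg bond order in the IAO basis, by charge the IAO charge, at B3LYP-D3(BJ)/def2-SVP. The optimised structure has lengths of 2.74 Å for C2-C4 and 1.74 Å for C7-C3 at the transition state, with a single imaginary frequency of 257i cm-1. The two new contacts carry a C2-C4 bond order of 0.15 at the transition state and a C7-C3 bond order of 0.53. The two drawn multiple bonds show a C2-C7 bond order of 1.38 and a C3-C4 bond order of 2.21. At the transition state, C2-C4 is less advanced than C7-C3. In terms of progress, C2-C4 has covered 15% of the way to its product bond order at the transition state, while C7-C3 has covered 54% of the way to its product bond order. What moves in the imaginary mode? C7-C3 makes up 99% of the stretching of the two forming bonds in the imaginary mode. Where on the path does this point lie? On average the two forming bonds stand at 34% of their change in bond order at the transition state, and the saddle point is early.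

On the direction of electron flow, the gap from the HOMO of partner B to the LUMO of partner A at B3LYP-D3(BJ)/def2-SVP, 5.6 eV, is smaller than the gap from the HOMO of partner A to the LUMO of partner B at B3LYP-D3(BJ)/def2-SVP, 6.6 eV. Beside that stand a charge of 0.41 e on C7 at the reactant end of the path and a charge of 0.31 e on C7 at the transition state. On the other partner the calculation has a charge of -0.13 e on C4 at the reactant end of the path and a charge of -0.01 e on C4 at the transition state.

How high is the climb? Here the level is ωB97M-V/def2-TZVP//B3LYP-D3(BJ)/def2-SVP in the gas phase, energies are told in electronic energy and a barrier is measured from the separated molecules, save where something else is named. The calculation arrives at a barrier that comes to 23.7 kcal/mol above the separated molecules, in electronic energy at ωB97M-V/def2-TZVP//B3LYP-D3(BJ)/def2-SVP in the gas phase. What does bending each partner into shape cost? The electronic distortion energy of partner A at B3LYP-D3(BJ)/def2-SVP in the gas phase, 27.8 kcal/mol, is larger than that of partner B, 8.1 kcal/mol. The 27.8 kcal/mol of electronic energy to distort partner A, the 8.1 kcal/mol of electronic energy to distort partner B and the electronic interaction energy of -19.4 kcal/mol between them add up to the barrier of 16.5 kcal/mol in electronic energy above the separated molecules at B3LYP-D3(BJ)/def2-SVP in the gas phase. Where does the step end? The closed ring comes with a reaction energy of -55.3 kcal/mol between the separate, relaxed molecules of the two sides, in electronic energy at ωB97M-V/def2-TZVP//B3LYP-D3(BJ)/def2-SVP in the gas phase.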